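`C[S@@:3](=[O:8])[S:7][CH2:6]C1CCCC1`

Start with the groups on the reacting atoms. S3 carries a methyl group, a doubly bonded O8 and S7, and it is a stereocentre as drawn. S7 links S3 to C6. C6 is a methylene carbon: it holds H6, one further hydrogen, S7 and a cyclopentyl ring, attached through a ring carbon that has no label. The step as drawn: `C[S@@:3](=[O:8])[S:7][CH2:6]C1CCCC1>>C[S:3][OH:8].C1CCC([CH:6]=[S:7])C1`. The step drawn here, read from left to right, is a syn elimination of a thiosulfinate over five centres, giving a thiocarbonyl compound and a sulfenic acid.

Left side: one molecule, the thiosulfinate `C[S@@:3](=[O:8])[S:7][CH2:6]C1CCCC1`, with its two sulfur atoms bonded to each other. Right side: two molecules. The sulfenic acid `C[S:3][OH:8]` has S3 with two single bonds, to the methyl carbon and to O8, and O8 carries the former H6. The thiocarbonyl compound `[S:7]=[CH:6]C1CCCC1` has C6 doubly bonded to S7, and C6 there bears the cyclopentyl ring and one hydrogen. H6-O8 is the new bond. C6-H6 breaks, and S7-S3 breaks, which splits the one molecule into two. C6-S7 rises to a double bond, and S3-O8 drops to a single bond.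

One set of geometries, optimised at B3LYP-D3(BJ)/def2-SVP, serves both levels; reaction energies are differences between the separate, relaxed molecules of the two sides; all energies are electronic energies in the gas phase. From B3LYP-D3(BJ)/def2-SVP to ωB97M-V/def2-TZVP this step's reaction energy goes from 16.3 kcal/mol to 20.1 kcal/mol: the reaction energy shifts by +3.8 kcal/mol. Within the class, over 83 counted steps, the same change of level shifts the reaction energy by +4.9 kcal/mol in the median, by +2.8 kcal/mol to +6.3 kcal/mol in eight of ten; this step is among those counted and lies inside that span. With a further step of this class in hand, add 4.9 kcal/mol to its reaction energy at B3LYP-D3(BJ)/def2-SVP to estimate the one at ωB97M-V/def2-TZVP, usually to within 2.1 kcal/mol, that span's farthest reach from its median; the margin tells how well the one level can stand in for the other in this class, not how accurate either is. This step by the rule: 16.3 kcal/mol plus 4.9 kcal/mol comes to 21.2 kcal/mol; the calculation at ωB97M-V/def2-TZVP has 20.1 kcal/mol, 1.1 kcal/mol away, inside the margin.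

How often such an estimate holds was counted on some computed cases of the class; for further cases it may hold less often.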